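Take a look at what is drawn before you think about any energy. Here is the cyclopropyl member, `C1CC1[CH2:7][OH:2].COC[C:3](C)=[O:8]>>C1CC1[CH:7]=[O:2].COC[C@@H:3](C)[OH:8]`, and here is the difluoromethyl member, `FC(F)[CH2:7][OH:2].COC[C:3](C)=[O:8]>>FC(F)[CH:7]=[O:2].COC[C@H:3](C)[OH:8]`. What sits where? The ketone `COC[C:3](C)=[O:8]` is the same in both, with a methyl group and a methoxymethyl group on its carbonyl carbon C3. The alcohols differ in one group only, and that group sits directly on C7, a reacting atom that also bears the hydroxyl oxygen O2 and the hydrogen H7. What must happen? H7-C3 forms and H2-O8 forms, while H7-C7 breaks and O2-H2 breaks. C7-O2 rises to a double bond and C3-O8 drops to a single bond.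

What would you expect from the structures alone? The forecaster reasoned that H7 would leave C7 with hydridic character. It reasoned that a cyclopropyl group would stabilize the partial positive charge expected on C7. The forecaster thought that the two fluorines would do the opposite by withdrawing electron density from C7. It expected the cyclopropyl member to have the lower barrier. The forecaster reasoned that the gap should be clearly resolvable because the group sits on the very carbon that gives up its hydrogen.

Unless the sentence names something else, read every energy as electronic energy at ωB97M-V/def2-TZVP on geometries from B3LYP-D3(BJ)/def2-SVP in the gas phase and every barrier as measured from the separated molecules. On the direction of the effect, the blind forecast that the cyclopropyl member would have the lower barrier holds: the barrier in electronic energy above the separated molecules at ωB97M-V/def2-TZVP//B3LYP-D3(BJ)/def2-SVP in the gas phase for the cyclopropyl member, 28.2 kcal/mol, is lower than that for the difluoromethyl member, 32.8 kcal/mol. The blind forecast of 4.0 kcal/mol for the gap by which the cyclopropyl member would lie below the other, both barriers taken in electronic energy above the separated molecules at ωB97M-V/def2-TZVP//B3LYP-D3(BJ)/def2-SVP in the gas phase, came out 0.6 kcal/mol too small, which counts as a hit. From one member to the other, the barrier in electronic energy above the separated molecules at ωB97M-V/def2-TZVP//B3LYP-D3(BJ)/def2-SVP in the gas phase of the cyclopropyl member lies 4.6 kcal/mol below that of the difluoromethyl member. For comparison, the barrier in electronic energy above the separated molecules at B3LYP-D3(BJ)/def2-SVP in the gas phase for the difluoromethyl member, 22.0 kcal/mol, is higher than that for the cyclopropyl member, 18.7 kcal/mol. Where does each step end? The reaction energy in electronic energy between the separate, relaxed molecules of the two sides at ωB97M-V/def2-TZVP//B3LYP-D3(BJ)/def2-SVP in the gas phase for the difluoromethyl member, 8.7 kcal/mol, is higher than that for the cyclopropyl member, -2.1 kcal/mol.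

Now open up the two transition states. By bond order is meant the Wiberg bond order in the IAO basis, at B3LYP-D3(BJ)/def2-SVP. The transition state is central in both members. The four forming and breaking bonds have made 48% of their change in bond order on average at the transition state of the cyclopropyl member, and the four forming and breaking bonds have made 53% of their change in bond order on average at the transition state of the difluoromethyl member.

Start at the atom that carries the change: C7 hands H7 over to C3. What do you find around that hydrogen? The cyclopropyl member shows 1.34 Å for H7-C3 and 1.20 Å for H2-O8 and 1.33 Å for H7-C7 and 1.18 Å for O2-H2 at the transition state of the cyclopropyl member, and the difluoromethyl member shows 1.35 Å for H7-C3 and 1.11 Å for H2-O8 and 1.33 Å for H7-C7 and 1.30 Å for O2-H2 at the transition state of the difluoromethyl member. The two members are about the same in the H7-C3 distance, the H7-C7 distance and the synchronicity, all at the transition state. H7-C7 and H7-C3 are about equally far along at the transition state of the difluoromethyl member.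

Then turn to H2, the hydrogen travelling from O2 to O8. What does the bond to O2 look like? O2-H2 at the transition state of the difluoromethyl member, 1.30 Å, is longer than that bond at the transition state of the cyclopropyl member, 1.18 Å. And the bond to O8? H2-O8 at the transition state of the difluoromethyl member, 1.11 Å, is shorter than that bond at the transition state of the cyclopropyl member, 1.20 Å. At the transition state of the difluoromethyl member, H2-O8 and O2-H2 are about equally far along. For the other member, take all four bonds at once: at the transition state of the cyclopropyl member, H7-C3, H2-O8, H7-C7 and O2-H2 are about equally far along.

And the O2-H2 distance at the transition state, does it go along with the barrier?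

In this pair the lower barrier in electronic energy above the separated molecules at ωB97M-V/def2-TZVP//B3LYP-D3(BJ)/def2-SVP in the gas phase goes with the shorter O2-H2 distance at the transition state.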